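`CC(=O)OC[C:4](COC(C)=O)=[O+:5][O-:3].C[OH:9]`

Start with C4-O9, O3-H9 and O9-H9: which has to be made and which has to be broken? You can read that off the labelled reaction, `CC(=O)OC[C:4](COC(C)=O)=[O+:5][O-:3].C[OH:9]>>CC(=O)OC[C:4](COC(C)=O)([O:5][OH:3])[O:9]C`.

The step drawn here, read from left to right, is an addition of the O-H bond of a single water or alcohol molecule across a carbonyl oxide, computed in the gas phase.

On the left you have two molecules. One is the carbonyl oxide `CC(=O)OC[C:4](COC(C)=O)=[O+:5][O-:3]`, in which the carbon C4 is double-bonded to O5; O5 carries the formal positive charge and the terminal oxygen O3 the formal negative charge. The other is methanol, `C[OH:9]`, with O9 as its hydroxyl oxygen and H9 as its hydroxyl hydrogen. On the right you have one molecule, `COC(COC(C)=O)(COC(C)=O)OO`, with no formal charge on any atom.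

Which bonds are new? C4-O9 forms, joining the methanol oxygen to the carbon of the carbonyl oxide. O3-H9 forms as well, and the terminal oxygen becomes the hydroxyl end of a hydroperoxy group. And which bond is gone? O9-H9 breaks, which leaves O9 as the oxygen of a methoxy group on C4. The drawing shows a further change: C4-O5 drops to a single bond.

What sits at the reacting carbon? C4 carries two identical acetoxymethyl groups, each attached through its methylene carbon. On the right, C4 holds the methoxy group and the hydroperoxy group on one carbon. With those two identical groups beside them, C4 is no stereocentre.

Everything here is at B3LYP-D3(BJ)/def2-SVP in the gas phase, the geometries and harmonic frequencies too; the two reaction energies told here are taken between the separate, relaxed molecules of the two sides, as the product side's energy less the reactant side's; throughout this class two molecules become one; 298.15 K, every species an ideal gas at 1 atm. In electronic energy the reaction energy is -47.6 kcal/mol, in free energy -31.7 kcal/mol: this step's correction comes to +15.9 kcal/mol. +13.1 kcal/mol is the entropy term by itself: two freely moving molecules have become one, which trades translation and rotation for vibration; the rest of the correction, +2.8 kcal/mol, is zero-point energy and thermal enthalpy. Across all classes, over 22,021 computed steps in which two molecules become one (none larger than 28 non-hydrogen atoms), the corrections centre on a median of +18.1 kcal/mol, with four in five between +16.1 kcal/mol and +19.7 kcal/mol; so a step of no known class is estimated by its electronic reaction energy plus 18.1 kcal/mol, with 2.0 kcal/mol as the margin. That count is mostly of cycloadditions, though, and a whole class of any kind can lie outside its margin, often at about 15 kcal/mol. For the 95 steps counted in this class alone the correction has a median of +15.4 kcal/mol and spans +13.6 kcal/mol to +16.6 kcal/mol in four cases of five; this step's own correction lies inside that range. On a further step of the class the estimate of the reaction energy in free energy is its electronic reaction energy plus 15.4 kcal/mol, give or take 1.8 kcal/mol, that range's farthest reach from its median; the two margins come from how far the corrections scatter; the error of the level itself is in neither. On this step the coarser rule gives -29.5 kcal/mol against -31.7 kcal/mol computed: 2.2 kcal/mol apart, outside the coarser rule's margin of 2.0 kcal/mol. By the class's rule the estimate is -47.6 kcal/mol plus 15.4 kcal/mol, or -32.2 kcal/mol: a gap of 0.5 kcal/mol to the computed -31.7 kcal/mol, inside that rule's margin of 1.8 kcal/mol; the nearer estimate is the class's.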